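The question is which bonds change in `c1c[c:1]([N:4]=[N+:3]=[N-:2])[n:8]cc1C1OCCO1>>c1c[c:1]2[n:4][n:3][n:2][n:8]2cc1C1OCCO1` and how high the barrier of this step is.

The answer starts at C1 of the pyridine ring in `[N-:2]=[N+:3]=[N:4][c:1]1ccc(C2OCCO2)c[n:8]1`. An azide group stands on C1, attached through N4. N3 is the central nitrogen of this chain of three and N2 its terminal one, drawn with a formal plus charge on N3 and a formal minus charge on N2. The ring nitrogen N8 is a direct neighbour of C1, so the azide stands next to the ring nitrogen. On the other side, C1 has a ring carbon bearing hydrogen as its neighbour. The dioxolane ring stands on the ring carbon across from C1, bonded through the carbon that lies between its two oxygens, and none of its bonds changes in this step.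

The chain N2, N3, N4 leads from C1 back towards N8, and the two ends of this path are N2 and N8. Joining them closes the path into a ring. The product `c1cc2nnnn2cc1C1OCCO1` has a five-membered tetrazole ring, with four nitrogens and one carbon, fused to the six-membered pyridine ring, and the two rings share one bond. Reactant and product are isomers, as no atom enters or leaves.

N8-N2 forms, and it is the one new bond of the step. N8, with two ring neighbours in the reactant, now has a third bonded atom in N2. C1-N4, a single bond in the azide as drawn, gains double-bond character. The formal charges of the azide are absent from the product as drawn. The four other atoms of the pyridine ring, all carbon, form and lose no bond.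

How high is the barrier to this closure?

Energies are electronic, at B3LYP-D3(BJ)/def2-SVP; the barrier is counted from the minimum at the reactant end of the path; each number in a solvent rests on single points at the gas-phase geometries and is set against the gas phase; 0.5 kcal/mol or less counts as about the same.

The calculation gives this ring closure a barrier of 20.1 kcal/mol in the gas phase.

In acetonitrile the conductor-like model lowers the barrier by 1.2 kcal/mol and SMD lowers it by 2.0 kcal/mol.

In toluene the conductor-like model lowers the barrier by 0.6 kcal/mol and SMD lowers it by 1.3 kcal/mol.

Acetonitrile leaves the barrier 0.6 kcal/mol below where toluene leaves it, both in the conductor-like model.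

By charge is meant the IAO charge.

The labelled atoms are C1, the ring carbon bearing the azide, then the azide nitrogens N4, N3 and N2, and the ring nitrogen N8; at them N8-N2 forms, C1-N4 gains double-bond character and N3-N2 falls in bond order.

The labelled atoms bear 0.36 e less charge, whatever its sign, at the transition state than at the reactant end of the path.

In every 100 steps computed alike whose labelled atoms bear over 0.10 e less charge, signs aside, at the transition state, acetonitrile in the conductor-like model lowers the barrier in 31, raises it in 33 and leaves it about the same in 36: this step belongs to the 31 with the lower barrier; in SMD acetonitrile lowers this step's barrier.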